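The reactant `C[C:7]1=[CH:9][NH:1][CH2:3][CH2:8]1` is a ring of five atoms. C7 bears a methyl group and is joined by a double bond to C9. C9 is bonded to N1, which carries a hydrogen. The other side of the ring consists of two saturated methylene carbons, C3 next to N1 and C8 next to C7. In the product `C[C:7](/[CH:9]=[NH+:1]\[CH2-:3])=[CH2:8]` the ring is open. C3-C8 breaks, and no new bond is drawn in its place. C8 ends as a terminal methylene carbon, with C8-C7 drawn as a double bond, while C7-C9 drops to a single bond and C9-N1 rises to a double bond. N1 is drawn with a positive formal charge and C3 with a negative one, and the methyl group stays on C7. The reacting atoms C3, N1, C9, C7 and C8 are the five ring atoms themselves.

The forecaster reasoned that the electrons of the stretching bond would have to spread into the unsaturated part of the ring. It mistook the nitrogen lone pair for the only real help to the negative carbon, which is in fact helped by the adjacent iminium group and by conjugation, and reasoned that the lone pair could not make up for a lost carbon-carbon bond and for separated charges. The forecaster thought that separating charge in the gas phase would be very costly, so that the product should lie high above the reactant. From that it inferred that the transition state should come late, with the breaking bond already long. The methyl group was expected to matter little either way. The forecaster pictured a single stretching motion with the electrons following smoothly, so one stage through one transition state was expected. The barrier was expected to exceed those of ordinary pericyclic reactions.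

Following the path calls for two conventions. On the energies, energies are given in electronic energy at B3LYP-D3(BJ)/def2-SVP in the gas phase, unless something else is named, and a barrier is counted from the minimum at the reactant end of the path. On the electronic measures, bond orders are Wiberg bond orders in the IAO basis and charges are IAO charges.

The thing to watch in the molecule is the distance between the two methylene carbons. On the way up from the ring, at 25% of the stretch of the path in which the bonds change the electronic energy at B3LYP-D3(BJ)/def2-SVP in the gas phase is 33.5 kcal/mol above the minimum at the reactant end of the path, with C3-C8 at 2.03 Å (bond order 0.83). The next question is where the top of the profile lies. The calculation gives the transition state lies at 59% of the stretch of the path in which the bonds change. The height of that point comes out as a barrier of 49.1 kcal/mol in electronic energy above the minimum at the reactant end of the path at B3LYP-D3(BJ)/def2-SVP in the gas phase. On the same geometries the calculation gives a barrier of 55.5 kcal/mol in electronic energy above the minimum at the reactant end of the path at ωB97M-V/def2-TZVP//B3LYP-D3(BJ)/def2-SVP in the gas phase. On the height: the blind forecast of 62.0 kcal/mol for the barrier in electronic energy above the minimum at the reactant end of the path at B3LYP-D3(BJ)/def2-SVP in the gas phase lies 12.9 kcal/mol over the calculated value. On the place of the saddle point: the blind forecast that the transition state would be late holds: judged by how far the bond changes have come, the transition state is late.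

Beyond the top, the separation of C3 and C8 remains the quantity to look at, along with the energy. Toward the open chain, at 75% of the stretch of the path in which the bonds change the electronic energy at B3LYP-D3(BJ)/def2-SVP in the gas phase is 46.9 kcal/mol above the minimum at the reactant end of the path, with C3-C8 at 2.67 Å (bond order 0.30). On the shape of the path: the blind forecast that the path would run in one stage holds: the path runs in one stage.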